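Which bonds have to be made, and which given up, in `c1ccc([N+:1](=[CH2:4])[O-:5])cc1.CC/[CH:6]=[CH:3]/C=O>>CC[C@H:6]1[CH2:4][N:1](c2ccccc2)[O:5][C@@H:3]1C=O`? Two bonds form: C4-C6 and O5-C3. No pair of atoms comes apart. C4-N1 drops to a single bond, and C6-C3 drops to a single bond.

The step drawn here, read from left to right, is a 1,3-dipolar cycloaddition of a nitrone to an alkene.

What are the two molecules? The nitrone has a central N1 with a formal positive charge. N1 is joined to O5, which has a formal negative charge, and it is doubly bonded to C4, a methylene end. The alkene is a short open chain in which C6 is doubly bonded to C3, and its two substituents are drawn trans across that double bond.

What sits on the reacting atoms? N1 bears a phenyl group. C4 bears two hydrogens and O5 bears nothing further. C6 bears an ethyl group and one hydrogen. C3 bears a formyl group and one hydrogen, so the aldehyde carbonyl stands directly next to the double bond of the alkene.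

Which end meets which? C4, the methylene end of the nitrone, meets C6, the alkene carbon with the ethyl group. O5, the oxygen end, meets C3, the alkene carbon with the formyl group.

What does the product look like? A five-membered ring closes, and its atoms run C3, C6, C4, N1, O5 and back to C3. The formal charges are gone. N1 is now a neutral ring nitrogen that still carries the phenyl group. C4 is a ring methylene between N1 and C6. C6 still carries the ethyl group, and C3 still carries the formyl group and is joined to O5. Both C3 and C6 are drawn as stereocentres.

What shape does the path pass through? At the saddle point the reacting atoms form a ring of five atoms, and the shape of this transition state is exo, with the aldehyde carbonyl s-cis to the C6-C3 double bond.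

How far have C4-C6 and O5-C3 come at that saddle point, and where does this step stand among its like?

Energies are electronic, at B3LYP-D3(BJ)/def2-SVP in the gas phase, counted from the complex of the two partners; how far a bond has come means the share made of its change in Wiberg bond order between the path's two ends. This step's barrier is 8.6 kcal/mol and its reaction energy -21.8 kcal/mol. The saddle point in numbers: C4-C6 2.04 Å (bond order 0.46) and O5-C3 2.37 Å (bond order 0.23). The 415 steps of its class, computed alike, have a median of 39% for how far the two forming bonds have come at the saddle point, and eight of ten lie between 30% and 42%; here it is 35% on the mean: this step lies inside that span. Up to a reaction energy of -20.9 kcal/mol, their median, these steps make up the more downhill half, with saddle points at a median of 37%; the other half at 41%: in this class the bonds have come less far at the saddle points of the more downhill steps; this step is of the more downhill half. Its class beside two others computed alike, in the order of their median reaction energies; each gives that median and the median of how far the bonds have come at the saddle points: 223 steps of the kind a 1,3-dipolar cycloaddition of a nitrone to an alkyne: -43.3 kcal/mol, 31%; this step's own class, 415 steps: -20.9 kcal/mol, 39%; 34 steps of the kind a Nazarov cyclisation: -2.8 kcal/mol, 45%. In this step's class the bonds have come within 9 points of the class's median in eight of ten or more of the steps: so much to allow for on a next step of the class; less far the more downhill that next step is.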